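The forecaster thought at once of the short ether link between the two reacting ends. Let us put the step on the board: `FC(F)(F)/[CH:5]=[CH:7]/COC/[CH:4]=[CH:6]/[C:1](F)=[CH2:2]>>FC(F)(F)[C@@H:5]1[CH2:2][C:1](F)=[CH:6][C@H:4]2COC[C@H:7]21`. We read it from the left. C2, C1, C6 and C4 make up a four-carbon chain with double bonds at C2-C1 and C6-C4, and C1 carries a fluorine. C5 and C7 share a third double bond, and C5 carries the trifluoromethyl group. A methylene, an oxygen and a second methylene run from C4 to C7. C2-C5 and C4-C7 are the two bonds that must form. C1-C6 rises to a double bond, and C2-C1, C6-C4 and C5-C7 each drop to a single bond. The product holds a six-membered carbon ring fused to a five-membered ring that contains the oxygen, and the fluorine now sits on the double bond of the carbon ring.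

The step drawn here, read from left to right, is an intramolecular Diels-Alder reaction.

The path we follow has a cis ring fusion at its saddle point. What would somebody expect from these structures alone? The forecaster reasoned that the trifluoromethyl group would draw electron density out of C5-C7. It reasoned that this pull should ease the climb compared with a plain alkene. The forecaster thought the tether would cost something on the way up. It judged a three-atom link able to reach, so the cost should stay bearable. From the pull and the cost a definite figure for the barrier was expected.

The forecaster argued that the two new bonds should differ. It reasoned that C7 would be the more electrophilic end because of its distance from the trifluoromethyl group. C4-C7 should therefore run ahead at the saddle point, and the tether should help because that bond would close the ether ring. C2-C5 would trail and would stay the longer bond, since it would join a chain end to the carbon that carries the trifluoromethyl group. The forecaster expected a definite length for each. The forecaster judged that the forming bonds would still be long at that point and the four-carbon chain only partly pyramidalized. It concluded that the transition state would be central.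

Now to the calculation, and to the height of the climb. We keep one convention from here on: unless something else is named, an energy here is an electronic energy at M06-2X/def2-TZVP on geometries from B3LYP-D3(BJ)/def2-SVP in the gas phase and a barrier is counted from the reactant at its lowest located minimum. The calculation gives a 27.6 kcal/mol barrier at M06-2X/def2-TZVP//B3LYP-D3(BJ)/def2-SVP in the gas phase, in electronic energy, above the reactant at its lowest located minimum. The blind forecast of 23.0 kcal/mol for the barrier in electronic energy above the reactant at its lowest located minimum at M06-2X/def2-TZVP//B3LYP-D3(BJ)/def2-SVP in the gas phase turned out 4.6 kcal/mol too low.

Past the saddle point the molecule runs on to the fused product, and there we meet a -37.5 kcal/mol reaction energy at M06-2X/def2-TZVP//B3LYP-D3(BJ)/def2-SVP in the gas phase, in electronic energy, between the reactant and the product, each at its lowest located minimum.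

We go back to the saddle point and take up its geometry, beginning at the trifluoromethyl end. The optimised structure has C2-C5 measuring 2.27 Å at the transition state, with C2-C5 measuring 1.53 Å at the product end of the path still to come. The blind forecast of 2.45 Å for C2-C5 at the transition state turned out 0.18 Å too long. On the ether side we find C4-C7 measuring 2.25 Å, and the path closes with C4-C7 measuring 1.56 Å at the product end of the path. The blind forecast of 2.12 Å for C4-C7 at the transition state turned out 0.13 Å too short, which counts as a hit. Side by side, C2-C5 at the transition state, 2.27 Å, and C4-C7, 2.25 Å, are about the same.

How far has each bond come? A word on the yardstick: the charges are IAO charges and the bond orders are of Wiberg's kind, in the IAO basis, at B3LYP-D3(BJ)/def2-SVP. On the new bonds we find a bond order of 0.35 for C2-C5 at the transition state and a bond order of 0.33 for C4-C7. Around the chain stand a bond order of 1.34 for C1-C6, a bond order of 1.47 for C2-C1 and a bond order of 1.49 for C6-C4. The old double bond of the other alkene shows a bond order of 1.49 for C5-C7.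

Now we can ask for the share of the change made so far. C2-C5 has made 35% of its change in bond order, and C4-C7 has made 33% of its change in bond order. The two forming bonds have made 34% of their change in bond order on average. At the transition state, C2-C5 and C4-C7 are about equally far along. We walk the path from end to end, and along the path the bonds change in one stage. Along the path C2-C5 and C4-C7 change together. That leaves the position of the saddle point on the path: the blind forecast that the transition state would be central does not hold: this is an early transition state.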